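The question is which bonds have to be made and broken in `CC(C)O[C@@H]1C[C@@H:2]2[CH:5]=[N:1][C@H:8]1[N:6]=[N:9]2>>CC(C)O[C@@H]1C[CH:2]=[CH:5][N:1]=[CH:8]1.[N:9]#[N:6]`, and what barrier the calculation gives for the step. The step drawn here, read from left to right, is a retro-Diels-Alder loss of dinitrogen from the bicyclic adduct of an azine and an alkene. Two bonds have to break, C2-N9 and N6-C8, and no bond forms between atoms that were apart in the reactant; what is made is bond order between neighbours. The reactant, `CC(C)O[C@@H]1C[C@@H:2]2[CH:5]=[N:1][C@H:8]1[N:6]=[N:9]2`, has C2 and C8 as its bridgeheads, each bearing one hydrogen, and three bridges of two atoms each join them. In one bridge, C5 and N1 share a double bond, with N1 on C8. In the second, N6 and N9 share a double bond, with N6 on C8 and N9 on C2. The third runs from a methylene group on C2 to the ring carbon bearing the isopropoxy group, which is bonded to C8. N9-N6 rises to a triple bond, and this pair of atoms leaves as dinitrogen, `N#N`. The other product, `CC(C)O[C@H]1[CH:8]=[N:1][CH:5]=[CH:2]C1`, has a single six-membered ring with N1 as its only nitrogen: C2-C5 rises to a double bond, N1-C5 drops to a single bond and C8-N1 rises to a double bond. Gas phase, electronic energies, barriers from the reactant at its lowest located minimum; the geometries come from B3LYP-D3(BJ)/def2-SVP. At B3LYP/def2-SVP this step's barrier is 7.7 kcal/mol, at B3LYP-D3(BJ)/def2-SVP 8.0 kcal/mol: a move by +0.3 kcal/mol. Over 376 steps of the class, computed alike, that change has a median of +0.3 kcal/mol; its middle eight tenths run from +0.1 kcal/mol to +0.6 kcal/mol: this step lies inside that span. A small median move, +0.3 kcal/mol: the allowance is what to mind; for a next step of this class computed alike, add the class's median to its barrier at B3LYP/def2-SVP and allow 0.3 kcal/mol either way for the barrier at B3LYP-D3(BJ)/def2-SVP: of the steps counted, eight of ten or more bear that out. This step's own barriers, 7.7 kcal/mol at B3LYP/def2-SVP and 8.0 kcal/mol at B3LYP-D3(BJ)/def2-SVP, differ by 0.3 kcal/mol; once the median is added the distance is 0.0 kcal/mol (the sum: 8.0 kcal/mol): within the allowance. The 376 steps counted do not include this step.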